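Look at the two molecules as drawn before you think of any energy. The first is `Fc1c(F)c(F)c([C:2]([CH:3]=[C:5]=[O:1])=[O:4])c(F)c1F`: C2 carries a pentafluorophenyl ring and the oxygen O4, C3 carries one hydrogen, and C5 is the middle atom of a ketene unit that ends in O1. The second is `C[CH:10]=[O:7]`, with a methyl group and a hydrogen on C10. What has to happen? The bond O4-C10 forms and the bond C5-O7 forms. C2-C3 rises to a double bond, while O4-C2, C3-C5 and C10-O7 each drop to a single bond. The product `C[C@H]1OC(=O)C=C(c2c(F)c(F)c(F)c(F)c2F)O1` holds a six-membered ring.

How high would you place the saddle point from that alone? The forecaster reasoned that C5 should readily take up a lone pair of O7, and that the fluorinated ring should sharpen this. It thought that O4 could then close onto C10. The forecaster assumed that the first molecule is already shaped for ring closure, so it expected a low climb. For the reaction energy, the forecaster argued that two pi bonds are traded for two sigma bonds and a conjugated ester, so the step should be clearly downhill.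

Now the convention: unless something else is named, an energy here is an electronic energy at ωB97M-V/def2-TZVP on geometries from B3LYP-D3(BJ)/def2-SVP in the gas phase, and a barrier is counted from the separated molecules. The saddle point has a barrier in electronic energy above the separated molecules at ωB97M-V/def2-TZVP//B3LYP-D3(BJ)/def2-SVP in the gas phase that comes to 1.3 kcal/mol. On the height of that climb, the blind forecast of 12.0 kcal/mol for the barrier in electronic energy above the separated molecules at ωB97M-V/def2-TZVP//B3LYP-D3(BJ)/def2-SVP in the gas phase was 10.7 kcal/mol too high. For the two sides you get a reaction energy in electronic energy between the separate, relaxed molecules of the two sides at ωB97M-V/def2-TZVP//B3LYP-D3(BJ)/def2-SVP in the gas phase that comes to -32.3 kcal/mol. The blind forecast of -26.0 kcal/mol for the reaction energy in electronic energy between the separate, relaxed molecules of the two sides at ωB97M-V/def2-TZVP//B3LYP-D3(BJ)/def2-SVP in the gas phase was 6.3 kcal/mol too high.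

Is that the only barrier you can quote for this saddle point? Walk through the kinds of energy. With zero-point energy the calculation gives a barrier in electronic energy with zero-point energy above the separated molecules at ωB97M-V/def2-TZVP//B3LYP-D3(BJ)/def2-SVP in the gas phase that comes to 2.9 kcal/mol. Next comes a barrier in enthalpy above the separated molecules at ωB97M-V/def2-TZVP//B3LYP-D3(BJ)/def2-SVP in the gas phase that comes to 2.4 kcal/mol. The free energy of activation is the difference in free energy between the saddle point and the starting molecules, thermal and entropic terms included, at a stated temperature and standard state. Here you find a barrier in free energy (harmonic, 1 atm) above the separated molecules at ωB97M-V/def2-TZVP//B3LYP-D3(BJ)/def2-SVP in the gas phase that comes to 14.7 kcal/mol. Treat the low modes differently and you have a barrier in free energy (low modes after Grimme, 1 atm) above the separated molecules at ωB97M-V/def2-TZVP//B3LYP-D3(BJ)/def2-SVP in the gas phase that comes to 15.6 kcal/mol. Change the standard state as well and you read a barrier in free energy (low modes after Grimme, 1 M) above the separated molecules at ωB97M-V/def2-TZVP//B3LYP-D3(BJ)/def2-SVP in the gas phase that comes to 13.7 kcal/mol.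

What do other levels say? Keep the structures fixed: on the geometries optimised at B3LYP-D3(BJ)/def2-SVP, the saddle point's and those of the minima on both sides, the barrier in electronic energy above the separated molecules in the gas phase comes to -3.4 kcal/mol at B3LYP-D3(BJ)/def2-SVP, 0.1 kcal/mol at B3LYP-D3(BJ)/def2-TZVP, 0.5 kcal/mol at M06-2X/6-31G(d), -3.3 kcal/mol at PBE0-D3(BJ)/def2-SVP and 1.3 kcal/mol at ωB97M-V/def2-TZVP. Against the geometry's own level, in electronic energy in the gas phase, the change from B3LYP-D3(BJ)/def2-SVP to B3LYP-D3(BJ)/def2-TZVP//B3LYP-D3(BJ)/def2-SVP raises the barrier, counted from the separated molecules, by 3.5 kcal/mol. Likewise, in electronic energy in the gas phase, the change from B3LYP-D3(BJ)/def2-SVP to M06-2X/6-31G(d)//B3LYP-D3(BJ)/def2-SVP raises the barrier, counted from the separated molecules, by 3.9 kcal/mol. And a medium around the molecules? For one continuum, going from the gas phase to the SMD (solvation model based on density) continuum model of toluene at B3LYP-D3(BJ)/def2-SVP, in electronic energy, raises the barrier, counted from the separated molecules, by 1.6 kcal/mol. For the other, going from the gas phase to the SMD (solvation model based on density) continuum model of acetonitrile at B3LYP-D3(BJ)/def2-SVP, in electronic energy, raises the barrier, counted from the separated molecules, by 2.6 kcal/mol.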